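Look at the groups on the carbon-carbon double bond in `N#[C:2]/[C:4](N)=[C:5](/N)[C:3](=O)O>>N#[C:2][C:3](=O)O.N[C:4]#[C:5]N`: C4 carries an amino group and a cyano group, and C5 carries an amino group and a carboxylic acid group. Steps of two public data sets, computed anew, with the same pattern of forming, breaking and order-changing bonds between the same elements make up its class.

The starting molecule is an alkene with no hydrogen on either alkene carbon. C2 is the carbon of the cyano group: it holds its nitrogen by a triple bond, and C4 is its one other neighbour. C3 is the carbon of the acid group: it bears a carbonyl oxygen and a hydroxyl oxygen, and C5 is its one other neighbour. As drawn, C2 and C3 share no bond; the path from one to the other runs through C4 and C5.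

Two bonds break in this step and one forms. C4-C2 breaks, and C4 loses its cyano group. C3-C5 breaks, and C5 loses its acid group. At the saddle point, C2, C3, C4 and C5 are the reacting atoms, and they form a ring of four atoms. The amino groups stay on C4 and C5, the nitrogen stays on C2, and both oxygens stay on C3. Every hydrogen stays where it is drawn.

Two molecules come out. One is a carboxylic acid with a cyano group on its carbonyl carbon, held by the new bond: C3-C2 forms. The other is an alkyne: C5-C4 rises to a triple bond, and each of these two carbons now bears one amino group and nothing else.

Gas phase, electronic energies, barriers from the minimum at the reactant end of the path; the geometries come from B3LYP-D3(BJ)/def2-SVP. This step's barrier is 94.4 kcal/mol at B3LYP/def2-SVP and 94.6 kcal/mol at B3LYP-D3(BJ)/def2-SVP: it moves by +0.2 kcal/mol. In its class, 64 steps computed alike, the same change comes to -0.1 kcal/mol in the median and to between -0.8 kcal/mol and +0.5 kcal/mol in eight of ten: this step lies inside that span. A small median move, -0.1 kcal/mol: what counts on a next step of this class computed alike is the allowance, 0.7 kcal/mol around the barrier at B3LYP/def2-SVP with the median added: it held in eight of ten or more of these steps. This step's own sum, 94.3 kcal/mol, misses its barrier at B3LYP-D3(BJ)/def2-SVP by 0.3 kcal/mol: within the allowance; taken as it is, the barrier at B3LYP/def2-SVP misses that at B3LYP-D3(BJ)/def2-SVP by 0.2 kcal/mol; this step is itself among the 64 steps counted.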